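`O=[C:4]=[CH:9]Cl.C1[CH:7]=[CH:5]1>>O=[C:4]1[C@@H:9](Cl)[C@@H:5]2C[C@H:7]12`

`O=[C:4]=[CH:9]F.C1[CH:7]=[CH:5]1>>O=[C:4]1[C@H:9](F)[C@H:5]2C[C@@H:7]12`

Taken from left to right as drawn, the one reaction is a [2+2] cycloaddition of a ketene with an alkene to a cyclobutanone and so is the other.

Both reactions have the same alkene, cyclopropene, with its double bond between C5 and C7. Its partner on the left-hand side is a ketene in which C4 is double-bonded to oxygen and to C9: chloroketene in the chloro member, fluoroketene in the fluoro member. The right-hand side of each reaction holds one molecule, a cyclobutanone fused to a cyclopropane ring. That molecule has two bonds that the left-hand side lacks: C9-C5 and C4-C7 are new bonds. C9-C4 drops to a single bond, and C7-C5 drops to a single bond. The one group changed is the halogen: the chloro group in the chloro member, the fluoro group in the fluoro member. On both sides of each reaction it sits directly on C9, an atom whose bonds change.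

Which member has the lower, that is the more negative, reaction energy is said only for differences above 1.0 kcal/mol; the four numbers rest on the structures optimised in the gas phase; either member's reaction energy is a difference between the separate, relaxed molecules of the two sides: right-hand side less left-hand side; neither the kind of energy nor the level changes: each number is an electronic reaction energy at B3LYP-D3(BJ)/def2-SVP.

In the gas phase the chloro member shows a reaction energy of -60.0 kcal/mol, the fluoro member one of -66.5 kcal/mol; the two differ by 6.5 kcal/mol, with the fluoro member the lower.

For the reaction energy in a conductor-like polarizable continuum model of toluene the calculation returns -61.2 kcal/mol for the chloro member and -67.7 kcal/mol for the fluoro member; the two differ by 6.5 kcal/mol, with the fluoro member the lower.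

The difference, the fluoro member's reaction energy less the chloro member's, is itself a reaction energy: that of a formal exchange, the fluoro member's reaction run forwards and the chloro member's run backwards.

The step from the gas phase to the conductor-like model of toluene changes the reaction energy of the chloro member by -1.2 kcal/mol and that of the fluoro member by -1.2 kcal/mol; the difference is -6.5 kcal/mol both times: unchanged to the tenth.

In this class, where 45 pairs of 58 reactions are counted, signs aside, the median is 0.8 kcal/mol for a reaction energy's shift and 0.3 kcal/mol for a difference's change, and 0.4 kcal/mol bounds the change in eight pairs out of ten; a lower member is named in the gas phase in 39 pairs; in the conductor-like model of toluene that member stays lower in 39, gives way in none, and the call is too close in none; that count includes this pair.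

If a further pair from the class is to be judged, take the difference as it stands in the gas phase and use that value in the conductor-like model of toluene: eight pairs out of ten stay within 0.4 kcal/mol; in 39 of the 39 ranked pairs the lower member stays the same; single reaction energies are shifted at least twice as much, 0.8 kcal/mol against 0.3 kcal/mol in the median; whether the continuum model is right in itself, these counts do not say.

In this pair the difference is the same to the tenth at both settings, within the rule's 0.4 kcal/mol; the fluoro member stays the lower member, in the gas phase and in the conductor-like model of toluene.

How often such an estimate holds was counted on some computed cases of the class; for further cases it may hold less often.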